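What has to be made and broken in `CCO/[C:2](=[CH:7]/[CH-:6][N+:1]#[C:3]C)[CH3:5]>>CCO[C:2](/[CH:7]=[CH:6]\[N:1]=[CH:3]\C)=[CH2:5]`? H5-C3 forms and H5-C5 breaks. H5 starts on C5, the methyl carbon attached to C2, and ends on C3, the carbon that carries the other methyl group and is bonded to N1. The ethoxy group stands on C2 on both sides of the arrow. Around the moving hydrogen the drawn skeleton changes as well: C5-C2 rises to a double bond, C2-C7 drops to a single bond, C7-C6 rises to a double bond, and N1-C3 drops from a triple to a double bond. As drawn, from left to right, this step is a [1,6] shift of hydrogen from a methyl group, cis to the dipole on the far carbon of the vinyl group, to the nitrile carbon of a C-vinyl nitrile ylide, giving a 2-azatriene.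

A sceptic asks next where the structures behind any energy come from. The saddle point and the minima on both sides were optimised at B3LYP-D3(BJ)/def2-SVP in the gas phase. The energies at M06-2X/6-31G(d) and ωB97X-D/6-311+G(d,p) are single points on those structures. How high is the barrier at each of these levels, and how far does the number differ from one level to another? Any energy needs its terms stated: unless something else is named, an energy here is an electronic energy at B3LYP-D3(BJ)/def2-SVP in the gas phase and a barrier is counted from the minimum at the reactant end of the path.

Take the differences first, beginning with M06-2X/6-31G(d). What does going there from the level of the geometry do to the barrier? From B3LYP-D3(BJ)/def2-SVP to M06-2X/6-31G(d)//B3LYP-D3(BJ)/def2-SVP the barrier, counted from the minimum at the reactant end of the path, rises by 2.0 kcal/mol; both barriers are in electronic energy in the gas phase. And what does going to ωB97X-D/6-311+G(d,p) do to it? From B3LYP-D3(BJ)/def2-SVP to ωB97X-D/6-311+G(d,p)//B3LYP-D3(BJ)/def2-SVP the barrier, counted from the minimum at the reactant end of the path, rises by 1.4 kcal/mol; both barriers are in electronic energy in the gas phase.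

Differences alone leave open the barriers themselves. What are they, level by level? Keeping the structures of the saddle point and of the minima on both sides as B3LYP-D3(BJ)/def2-SVP gave them, the barrier in electronic energy above the minimum at the reactant end of the path in the gas phase is 11.3 kcal/mol at B3LYP-D3(BJ)/def2-SVP, 13.3 kcal/mol at M06-2X/6-31G(d) and 12.7 kcal/mol at ωB97X-D/6-311+G(d,p).

The reaction energies are still open: what separates the reactant from the product? The calculation has a reaction energy that comes to -17.5 kcal/mol in electronic energy between the minima at the two ends of the path at B3LYP-D3(BJ)/def2-SVP in the gas phase. Next stands a reaction energy that comes to -21.7 kcal/mol in electronic energy between the minima at the two ends of the path at M06-2X/6-31G(d)//B3LYP-D3(BJ)/def2-SVP in the gas phase. The remaining single point brings a reaction energy that comes to -22.5 kcal/mol in electronic energy between the minima at the two ends of the path at ωB97X-D/6-311+G(d,p)//B3LYP-D3(BJ)/def2-SVP in the gas phase.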